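Read as drawn, `C/[C-:8]=C(\N)[N+:7](C)(C)[CH2:2]C>>C/[C:8](=C(\N)[N:7](C)C)[CH2:2]C` places an ethyl group, joined through its methylene carbon C2, on the positively charged nitrogen N7, and a methyl group on the negatively charged carbon C8. This step is classed by the bonds that change in it: a carbon-carbon bond forms and a carbon-nitrogen bond breaks; the other members are steps that start from one molecule, taken from a public data set and computed anew, that share this pattern. Of a structure only the changing bonds, and which of them have an atom in common, decide on membership; 10 non-hydrogen atoms is the largest member's size.

The reactant is one neutral molecule that carries two formal charges of opposite sign. N7 is a quaternary ammonium centre: besides C2, it bears two methyl groups and a bond to an alkene carbon that has no label. This alkene carbon also bears a primary amino group, and its double bond runs to C8, which makes C8 a vinyl carbanion centre. N7 and C8 are not bonded to each other, and the unlabelled carbon stands between them. The ethyl group passes from one end of this three-atom chain to the other: the C2-N7 bond breaks and the C2-C8 bond forms in the same step. New in the product is the C2-C8 bond. C8 is now a neutral alkene carbon bearing the ethyl and methyl groups, and N7 is a neutral dimethylamino nitrogen.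

Geometries from B3LYP-D3(BJ)/def2-SVP; on them electronic energies in the gas phase, barriers from the minimum at the reactant end of the path. From M06-2X/def2-TZVP to ωB97M-V/def2-TZVP this step's barrier goes from 40.0 kcal/mol to 39.0 kcal/mol: by -1.0 kcal/mol. The class's own record, 155 steps computed alike: a median move of -0.4 kcal/mol, eight of ten from -1.3 kcal/mol to +1.2 kcal/mol: this step lies inside that span. The class's median move is small, -0.4 kcal/mol, so it is the allowance that counts; the barrier at ωB97M-V/def2-TZVP of a next step computed alike is estimated by its barrier at M06-2X/def2-TZVP with the class's median added, give or take 1.6 kcal/mol: the sum lay that near in eight of ten or more of the steps counted. If nothing is added, this step's barrier at M06-2X/def2-TZVP is 1.0 kcal/mol off the one at ωB97M-V/def2-TZVP; adding the median gives 39.6 kcal/mol and leaves 0.6 kcal/mol: within the allowance. This step is one of the 155 steps counted.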